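What happens to the bonds in `C/[N:1]=[C:7](C1OCCO1)/[CH:4]=[C:3](/C)[O:9][C:8](C)=O>>C[N:1](/[C:7](C1OCCO1)=[CH:4]\[C:3](C)=[O:9])[C:8](C)=O`, and how high is the barrier for that step?

Let us begin with the bonds that have to be made and broken. N1-C8 forms and O9-C8 breaks. These are the two bonds drawn as new or lost. C8 is the carbonyl carbon of an acetyl group, so in plain words the acetyl group leaves oxygen O9 and arrives on nitrogen N1.

Now look at what links those two atoms. In the reactant, N1 and O9 are joined through the three-carbon chain C7, C4 and C3. N1 is the nitrogen of an imine and bears a methyl group, and N1-C7 is its double bond. C4-C3 is a second double bond, and O9 on C3 makes the reactant an enol ester.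

The chain has to change along with the acetyl group. With C8 attached, N1 has three substituents, the methyl group, C7 and C8, so N1-C7 drops to a single bond. At the other end, O9 has parted from C8, and C3-O9 rises to a double bond. Between them, C4-C3 drops to a single bond and C7-C4 rises to a double bond. Count the double bonds along the chain: there are two in the reactant and two in the product, each pair in a different place.

The product is an amide at N1 and a ketone at C3, with the double bond at C7-C4 standing between them. Several parts stay as drawn. C7 keeps its dioxolane ring, a five-membered ring with two oxygen atoms. C3 keeps its methyl group, C4 keeps its one hydrogen, and the acetyl group keeps its carbonyl oxygen and its methyl group. One molecule goes in and one comes out, with the same atoms, so reactant and product are isomers.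

That leaves the height of the barrier.

Energies are electronic, at B3LYP-D3(BJ)/def2-SVP; the barrier is counted from the minimum at the reactant end of the path; each number in a solvent rests on single points at the gas-phase geometries and is set against the gas phase; 0.5 kcal/mol or less counts as about the same.

For the acetyl shift from O9 to N1 the calculation finds a barrier of 6.9 kcal/mol in the gas phase.

For acetonitrile, the conductor-like model lowers the barrier by 2.2 kcal/mol; SMD lowers it by 2.2 kcal/mol.

For toluene, the conductor-like model lowers the barrier by 1.2 kcal/mol; SMD lowers it by 1.4 kcal/mol.

In the conductor-like model the barrier comes out 1.0 kcal/mol lower in acetonitrile than in toluene.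

The charges are IAO charges.

As drawn, the labelled atoms are the imine nitrogen N1, the imine carbon C7, the alkene carbons C4 and C3, the ester oxygen O9 and the acetyl carbon C8: N1-C8 forms, O9-C8 breaks, C7-C4 rises to a double bond, C3-O9 rises to a double bond, N1-C7 drops to a single bond and C4-C3 drops to a single bond.

At the transition state the labelled atoms bear about as much charge, signs aside, as at the reactant end of the path.

Of every 100 steps computed alike whose labelled atoms bear about as much charge, signs aside, at the transition state, acetonitrile in the conductor-like model lowers the barrier in 48, leaves it about the same in 35 and raises it in 17: this step is one of the 48 with the lower barrier; in SMD acetonitrile lowers this step's barrier.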